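Two alkenes meet the same nitrile oxide, `[CH:7]#[N+:1][O-:2]`, and they differ in one group. In `[CH2:4]=[CH:9]SC` a methylthio group stands on C9; in `[CH2:4]=[CH:9]c1ccc(Cl)cc1` a 4-chlorophenyl group stands on that position. The other alkene carbon, C4, is a methylene end in both. Two bonds form: C7-C4 forms between the carbon of the nitrile oxide and that methylene end, and O2-C9 forms between its oxygen and the substituted carbon. The alkene bond C4-C9 drops to a single bond, and the triple bond C7-N1 drops to a double bond. The products, `CS[C@@H]1CC=NO1` and `Clc1ccc([C@H]2CC=NO2)cc1`, each hold a ring of five atoms with the varied group on the carbon next to oxygen. The change sits directly on an atom that gains a bond.

The forecaster reasoned that the outcome would depend on which group would better stabilise positive character developing at C9. It reasoned that the alkene with the higher filled orbital would feed the dipole better. The forecaster expected the aryl ring to help through conjugation. It expected the para chlorine to damp that help through its inductive pull. The sulfur lone pair on C9 should give the methylthio alkene the higher filled orbital and should stabilise positive character at C9 directly. The forecaster concluded that this direct donation would outweigh delocalisation into the ring, and that the methylthio member would have the lower barrier. It also expected the aryl conjugation to keep helping the 4-chlorophenyl member, and that help would narrow the gap.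

What follows is electronic energy at ωB97M-V/def2-TZVP on geometries from B3LYP-D3(BJ)/def2-SVP in the gas phase wherever nothing else is named, with each barrier counted from the separated molecules. The blind forecast that the methylthio member would have the lower barrier holds: the barrier in electronic energy above the separated molecules at ωB97M-V/def2-TZVP//B3LYP-D3(BJ)/def2-SVP in the gas phase for the methylthio member, 12.1 kcal/mol, is lower than that for the 4-chlorophenyl member, 13.2 kcal/mol. Between the two members, the barrier in electronic energy above the separated molecules at ωB97M-V/def2-TZVP//B3LYP-D3(BJ)/def2-SVP in the gas phase of the 4-chlorophenyl member lies 1.1 kcal/mol above that of the methylthio member. On the size of the difference, the blind forecast of 1.5 kcal/mol for the gap by which the methylthio member would lie below the other, both barriers taken in electronic energy above the separated molecules at ωB97M-V/def2-TZVP//B3LYP-D3(BJ)/def2-SVP in the gas phase, came out 0.4 kcal/mol too large, which counts as a hit.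

For the transition states, bond orders are Wiberg bond orders in the IAO basis, at B3LYP-D3(BJ)/def2-SVP. The bond closing on the substituted carbon is O2-C9, and its partner at the methylene end is C7-C4. At the transition state of the methylthio member, C7-C4 is further along than O2-C9. Set side by side, the two members are about the same in the mean share of their change in bond order that the two forming bonds have made, the share of its change in bond order that C7-C4 has made, the share of its change in bond order that O2-C9 has made and the synchronicity, all at the transition state. Along the path, the transition state is early in both members. At the end of the step, the reaction energy in electronic energy between the separate, relaxed molecules of the two sides at ωB97M-V/def2-TZVP//B3LYP-D3(BJ)/def2-SVP in the gas phase for the methylthio member, -50.5 kcal/mol, is lower than that for the 4-chlorophenyl member, -48.3 kcal/mol. Finally, the barrier in electronic energy above the separated molecules at B3LYP-D3(BJ)/def2-SVP in the gas phase for the 4-chlorophenyl member, 8.1 kcal/mol, is higher than that for the methylthio member, 6.6 kcal/mol.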